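I read the step from its structures: `COc1ccc([C:3]([CH:4]=[CH2:1])=[CH2:6])cc1.N#C[C:7]#[CH:2]>>COc1ccc([C:3]2=[CH:4][CH2:1][CH:2]=[C:7](C#N)[CH2:6]2)cc1`. Two bonds have to be made: C1-C2 and C6-C7. No bond has to break outright. C1-C4 drops to a single bond. C3-C6 drops to a single bond. C3-C4 rises to a double bond. C2-C7 drops from a triple to a double bond. The aryl group is bonded to C3 and the cyano group to C7. C1, C2, C7, C6, C3 and C4 make a ring of six atoms in the product. The step drawn here, read from left to right, is a Diels-Alder reaction with an alkyne as the dienophile.

Now my questions. How high is the saddle point? From which starting point do I count it? How far does the number move when I change the method on the same geometries? And what does a continuum around the molecules do to it?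

I need an energy now. The level is ωB97M-V/def2-TZVP//B3LYP-D3(BJ)/def2-SVP in the gas phase, the energies are given in electronic energy and a barrier is counted from the separated molecules, unless something else is named. The calculation gives a barrier that comes to 17.6 kcal/mol above the separated molecules, in electronic energy at ωB97M-V/def2-TZVP//B3LYP-D3(BJ)/def2-SVP in the gas phase.

That count starts from two molecules apart. The partners also form a complex, and I take that as my second zero. Here the calculation arrives at a barrier that comes to 20.0 kcal/mol above the complex of the two partners, in electronic energy at ωB97M-V/def2-TZVP//B3LYP-D3(BJ)/def2-SVP in the gas phase. I keep both numbers. The two zeros also stand apart at the method of the optimisation. Counted from the complex of the two partners the barrier in electronic energy at B3LYP-D3(BJ)/def2-SVP in the gas phase is 3.4 kcal/mol higher than counted from the separated molecules. The depth of the complex is no sharp number here: in a double-zeta basis close partners borrow each other's basis functions, and that lowers both the complex and the transition state by a few kcal/mol against the separated molecules.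

Now the method. I freeze the structures and change only the energy evaluation. With the saddle point and the minima on both sides kept as optimised at B3LYP-D3(BJ)/def2-SVP, the barrier in electronic energy above the separated molecules in the gas phase comes to 11.4 kcal/mol at B3LYP-D3(BJ)/def2-SVP, 17.6 kcal/mol at B3LYP/6-31G(d), 18.0 kcal/mol at ωB97X-D/def2-TZVP and 17.6 kcal/mol at ωB97M-V/def2-TZVP. I take the shifts one at a time. With B3LYP-D3(BJ)/def2-SVP as the reference, B3LYP/6-31G(d)//B3LYP-D3(BJ)/def2-SVP gives a barrier, counted from the separated molecules, that is 6.2 kcal/mol higher, in electronic energy in the gas phase. One more shift of that kind remains. With B3LYP-D3(BJ)/def2-SVP as the reference, ωB97X-D/def2-TZVP//B3LYP-D3(BJ)/def2-SVP gives a barrier, counted from the separated molecules, that is 6.6 kcal/mol higher, in electronic energy in the gas phase.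

Last, I surround the molecules with a continuum. At B3LYP-D3(BJ)/def2-SVP, in electronic energy, a conductor-like polarizable continuum model of toluene in place of the gas phase moves the barrier, counted from the separated molecules, by 0.2 kcal/mol: the two values count as about the same. The second model comes next, on the same solvent. At B3LYP-D3(BJ)/def2-SVP, in electronic energy, the SMD (solvation model based on density) continuum model of toluene in place of the gas phase moves the barrier, counted from the separated molecules, by 0.5 kcal/mol: the two values count as about the same. Now I change the solvent. At B3LYP-D3(BJ)/def2-SVP, in electronic energy, a conductor-like polarizable continuum model of acetonitrile in place of the gas phase moves the barrier, counted from the separated molecules, by 0.5 kcal/mol: the two values count as about the same. And the other model again. At B3LYP-D3(BJ)/def2-SVP, in electronic energy, the SMD (solvation model based on density) continuum model of acetonitrile in place of the gas phase lowers the barrier, counted from the separated molecules, by 1.3 kcal/mol.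

I am done with the barrier. Where does the step lead? This step has a reaction energy that comes to -67.0 kcal/mol between the minima at the two ends of the path, in electronic energy at ωB97M-V/def2-TZVP//B3LYP-D3(BJ)/def2-SVP in the gas phase. It also has a reaction energy that comes to -66.9 kcal/mol between the minima at the two ends of the path, in electronic energy at B3LYP-D3(BJ)/def2-SVP in the gas phase.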